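`[Cl:1][C:4][Cl:7].CC(C)(c1ccc(Br)cc1)[C:6]#[CH:9]`

The bonds at issue are C4-C9 and C4-C6, in the reaction as drawn: `[Cl:1][C:4][Cl:7].CC(C)(c1ccc(Br)cc1)[C:6]#[CH:9]>>CC(C)(c1ccc(Br)cc1)[C:6]1=[CH:9][C@:4]1([Cl:1])[Cl:7]`. The step drawn here, read from left to right, is an addition of a singlet carbene to an alkyne (a cyclopropene forms). On the left stand two separate molecules. One, `[Cl:1][C:4][Cl:7]`, is dichlorocarbene. In it, C4 is bonded to Cl1 and Cl7 and to no other atom. The other, `[CH:9]#[C:6]C(C)(C)c1ccc(Br)cc1`, is a terminal alkyne in which C6 and C9 share a triple bond. C9 is the terminal carbon and bears one hydrogen. C6 bears no hydrogen and is bonded to a carbon carrying two methyl groups and a benzene ring. That benzene ring has a bromine atom opposite its point of attachment. On the right stands one molecule, `CC(C)([C:6]1=[CH:9][C:4]1([Cl:1])[Cl:7])c1ccc(Br)cc1`. C4-C9 and C4-C6 are new bonds, and no bond drawn on the left is gone. The product holds a three-membered ring. Its ring atoms are C4, C6 and C9. The link between C6 and C9, drawn triple on the left, is drawn double on the right. C4 has four bonds in the product, two within the ring and two to the chlorine atoms, and it bears no hydrogen. C6, the ring carbon with the side chain, and C9, the ring carbon with the hydrogen, are the ends of the double bond. Electronic energies in the gas phase are used throughout; a reaction energy is the difference between the separate, relaxed molecules of the two sides; the two levels differ in how the energy is computed, not in the structures: the geometries are those of B3LYP-D3(BJ)/def2-SVP. This step's reaction energy reads -74.1 kcal/mol at B3LYP-D3(BJ)/def2-SVP and -67.9 kcal/mol at ωB97M-V/def2-TZVP, a shift of +6.2 kcal/mol. For this class (239 counted steps), the shift has its median at +6.1 kcal/mol; +5.0 kcal/mol to +7.3 kcal/mol holds eight of ten; among those counted, this step lies inside that span. As to a further step of the class, the reaction energy at ωB97M-V/def2-TZVP is estimated as the one at B3LYP-D3(BJ)/def2-SVP plus 6.1 kcal/mol; 1.2 kcal/mol is the margin, that span's farthest reach from its median; it is the shift's spread that the margin measures: how near either level comes to the true value is another matter. On this step: -74.1 kcal/mol plus 6.1 kcal/mol gives -68.0 kcal/mol; at ωB97M-V/def2-TZVP the calculation gives -67.9 kcal/mol; the difference, 0.1 kcal/mol, is inside the margin.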